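In `CC(C)[C@@]1(C)C[C@H:4]2[CH:8]=[CH:9][C@@H:1]1[N:2]=[N:3]2>>CC(C)[C@@]1(C)C[CH:4]=[CH:8][CH:9]=[CH:1]1.[N:3]#[N:2]`, C4-N3 and N2-C1 are the two bonds that break, and no bond forms between atoms that were apart. The reactant has a six-membered carbon ring made up of C1, C9, C8, C4, a methylene carbon and a quaternary carbon. C8 and C9 are the two alkene carbons of that ring, joined by a double bond. A link of two nitrogen atoms, N2 and N3, joined to each other by a double bond, connects C1 to C4. This link closes two further six-membered rings: one runs through C9 and C8, the other through the quaternary carbon and the methylene carbon. C1 and C4 each bear one hydrogen. The quaternary carbon stands next to C1 and carries a methyl group and an isopropyl group; the methylene carbon stands next to C4. N3-N2 rises to a triple bond, and the two nitrogen atoms leave as a free molecule of dinitrogen. In the carbon ring, C4-C8 rises to a double bond, C1-C9 rises to a double bond and C9-C8 drops to a single bond. C1 and C4 now stand at the two ends of a diene.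

37 reactions that we have computed ourselves make up a card (the numbers of one class's reactions, counted together) of this reaction's class: each is, as drawn, a retro-Diels-Alder loss of dinitrogen from the bridged adduct of an azine and an alkene or allene; all of them start from the adduct of 3-methyl-1,2,4,5-tetrazine, pyridazine or a 1,2,4-triazine, and ethene, a monosubstituted alkene, an (E)-1,2-disubstituted alkene, a 1,1-disubstituted alkene or a cyclopropene; their size: 9 to 12 non-hydrogen atoms in all. At ωB97M-V/def2-TZVP//B3LYP-D3(BJ)/def2-SVP in the gas phase, all energies are electronic; a barrier counts from the minimum at the reactant end of the path. The card's barriers: median 10.0 kcal/mol; eight in ten from 8.8 kcal/mol to 11.4 kcal/mol. For a member left out, the estimate by the others' median lies 0.8 kcal/mol from its calculated barrier on the mean; it comes within two kcal/mol for 92% of the members. The estimate for this reaction is 10.0 kcal/mol: the median of the members beside it. This reaction's barrier from the calculation itself is 10.5 kcal/mol. That lies inside the span of the card's middle eight tenths. The estimate is 0.5 kcal/mol too low; this miss is smaller than the card's mean error, 0.8 kcal/mol. The two breaking bonds go by length on the card: the shorter of each reaction with the shorter ones, the longer with the longer; at the saddle point, the shorter breaking bond (N2-C1 here): between 1.79 Å and 1.82 Å in eight of ten of the card's reactions, 1.81 Å by the card's estimate, 1.82 Å in the calculation; the longer breaking bond (C4-N3 here): between 1.81 Å and 1.84 Å in eight of ten of the card's reactions, 1.83 Å by the card's estimate, 1.83 Å in the calculation.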